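`[N-:4]=[N+:1]=[O:7].C/[CH:2]=[CH:8]\OC(F)(F)F`

Bonds to make: O7-C8 and N4-C2, with nothing breaking outright, in `[N-:4]=[N+:1]=[O:7].C/[CH:2]=[CH:8]\OC(F)(F)F>>C[C@@H:2]1[N:4]=[N:1][O:7][C@@H:8]1OC(F)(F)F`.

The step drawn here, read from left to right, is a 1,3-dipolar cycloaddition of nitrous oxide to an alkene.

Nitrous oxide is a chain of three atoms: N4 at one end carries the formal negative charge, N1 in the middle carries the formal positive charge, and O7 at the other end is doubly bonded to N1. The alkene has its double bond between C2 and C8. C2 bears a methyl group and one hydrogen; C8 bears one hydrogen and a trifluoromethoxy group, attached through its oxygen. The methyl and trifluoromethoxy groups are cis as drawn. O7-N1 drops to a single bond, and C8-C2 drops to a single bond. New in the product is a neutral five-membered ring with a double bond between its two nitrogens. C2 now bears N4 beside its methyl group and hydrogen, C8 now bears O7 beside its trifluoromethoxy group and hydrogen, and both carbons are drawn as stereocentres.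

Geometries from B3LYP-D3(BJ)/def2-SVP; on them electronic energies in the gas phase, barriers from the separated molecules. Between B3LYP-D3(BJ)/def2-SVP and B3LYP-D3(BJ)/def2-TZVP this step's barrier moves by +3.5 kcal/mol: from 24.8 kcal/mol to 28.3 kcal/mol. In its class the 284 steps computed alike have a median move of +3.4 kcal/mol; between +3.0 kcal/mol and +4.0 kcal/mol fall eight of ten moves: this step lies inside that span. For a next step of this class computed alike, add the class's median to its barrier at B3LYP-D3(BJ)/def2-SVP and allow 0.6 kcal/mol either way for the barrier at B3LYP-D3(BJ)/def2-TZVP: eight of ten or more of the steps counted came within the allowance. By themselves this step's two barriers differ by 3.5 kcal/mol; adding the median gives 28.2 kcal/mol and leaves 0.1 kcal/mol: within the allowance. This step is itself among the 284 steps counted.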